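How do I get from the structures of this step to its barrier, and what margin do I keep on a further step of the same kind?

Begin with the groups that sit at the reacting atoms, which you can read straight off the drawing: `CC(=O)[N-:5][N+:3](C)=[CH2:4].N#CC[CH:6]=[CH2:9]>>CC(=O)[N:5]1[N:3](C)[CH2:4][C@@H:6](CC#N)[CH2:9]1`.

The step drawn here, read from left to right, is a 1,3-dipolar cycloaddition of an azomethine imine to an alkene.

Let us take the dipole before its partner. It is the chain of C4, N3 and N5. C4 is a methylene carbon, double-bonded to N3. N3 is the middle atom, and it bears a methyl group and the formal positive charge. N5 is the other end, and it bears an acetyl group and the formal negative charge. The alkene has the double bond C6-C9. C6 bears one hydrogen and a cyanomethyl group, whose cyano group stands one carbon away from C6. C9 is a bare methylene end.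

Now the changes. Two bonds form, C4-C6 and N5-C9. C4-N3 drops to a single bond, and C6-C9 drops to a single bond as well. What is new in the product is a five-membered ring with two neighbouring nitrogens, and it carries no formal charges. C6 is now a stereocentre in that ring, with the cyanomethyl group on it.

In this class two molecules meet at the saddle point; its barriers here are measured from the separated molecules, at B3LYP-D3(BJ)/def2-SVP, on that level's own geometries and harmonic frequencies, each gas ideal at 1 atm, 298.15 K. Three terms lead from the electronic barrier to the free energy of activation: zero-point energy, thermal enthalpy, and minus the temperature times the entropy, each as a change. In electronic energy the barrier is 6.1 kcal/mol, in free energy 20.5 kcal/mol: this step's correction comes to +14.4 kcal/mol. Taken alone the entropy term amounts to +13.6 kcal/mol; joining two freely moving molecules into one unit at the saddle point trades translation and rotation for vibration. 101 steps of the class are counted: their median correction is +14.6 kcal/mol, and four of five run from +13.8 kcal/mol to +15.4 kcal/mol; this step's correction lies inside that range. The rule to carry over: electronic barrier plus 14.6 kcal/mol gives the barrier in free energy, within 0.8 kcal/mol for at least four in five counted steps. For this step the sum is 20.7 kcal/mol, the computed barrier 20.5 kcal/mol: a gap of 0.2 kcal/mol, inside the margin.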